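A: In `N#CC/[CH:5]=[CH:4]/[CH2:1][B:2](F)F` the boron atom B2 carries two fluorines and sits on the methylene carbon C1. C1 is joined to C4, C4 is double-bonded to C5, and C5 carries the cyanomethyl group.

B: And the other side of the arrow?

A: In `N#CC[C@@H:5]([CH:4]=[CH2:1])[B:2](F)F` B2 stands on C5, beside the cyanomethyl group, and C1 is a methylene end on C4.

B: Which bonds change?

A: B2-C5 forms and B2-C1 breaks. C1-C4 rises to a double bond and C4-C5 drops to a single bond.

B: What kind of step is that?

A: The step drawn here, read from left to right, is a 1,3-borotropic shift of an allylboron compound.

B: Then the open questions. How high is the saddle point between these two structures? When we say "the barrier", which kind of energy do we mean, and from which point do we count?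

A: Take one convention to begin with: energies are given in electronic energy at ωB97M-V/def2-TZVP//B3LYP-D3(BJ)/def2-SVP in the gas phase and a barrier is counted from the reactant at its lowest located minimum, unless something else is named. The passage of boron from C1 to C5 then meets a barrier that comes to 32.6 kcal/mol above the reactant at its lowest located minimum, in electronic energy at ωB97M-V/def2-TZVP//B3LYP-D3(BJ)/def2-SVP in the gas phase.

B: That is the bare electronic energy. What is the next kind?

A: Zero-point energy is the vibrational energy that every molecule keeps even in its ground state. With it, the step shows a barrier that comes to 32.1 kcal/mol above the reactant at its lowest located minimum, in electronic energy with zero-point energy at ωB97M-V/def2-TZVP//B3LYP-D3(BJ)/def2-SVP in the gas phase.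

B: And at the level of the geometries?

A: At B3LYP-D3(BJ)/def2-SVP in the gas phase, electronic energy with zero-point energy in place of electronic energy moves the barrier, counted from the reactant at its lowest located minimum, by 0.5 kcal/mol: the two values count as about the same.

B: Enthalpy next?

A: Enthalpy brings a barrier that comes to 31.5 kcal/mol above the reactant at its lowest located minimum, in enthalpy at ωB97M-V/def2-TZVP//B3LYP-D3(BJ)/def2-SVP in the gas phase. The same comparison at the level of the geometries is this one: at B3LYP-D3(BJ)/def2-SVP in the gas phase, enthalpy in place of electronic energy lowers the barrier, counted from the reactant at its lowest located minimum, by 1.1 kcal/mol.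

B: And free energy, with every mode treated harmonically?

A: Here the step shows a barrier that comes to 34.2 kcal/mol above the reactant at its lowest located minimum, in free energy (harmonic, 1 atm) at ωB97M-V/def2-TZVP//B3LYP-D3(BJ)/def2-SVP in the gas phase.

B: What comes out when the low modes are handled after Grimme?

A: That treatment yields a barrier that comes to 33.3 kcal/mol above the reactant at its lowest located minimum, in free energy (low modes after Grimme, 1 atm) at ωB97M-V/def2-TZVP//B3LYP-D3(BJ)/def2-SVP in the gas phase.

B: The standard state remains. What does the other choice give?

A: For the harmonic treatment, the step shows a barrier that comes to 34.2 kcal/mol above the reactant at its lowest located minimum, in free energy (harmonic, 1 M) at ωB97M-V/def2-TZVP//B3LYP-D3(BJ)/def2-SVP in the gas phase. With the low modes after Grimme, it shows a barrier that comes to 33.3 kcal/mol above the reactant at its lowest located minimum, in free energy (low modes after Grimme, 1 M) at ωB97M-V/def2-TZVP//B3LYP-D3(BJ)/def2-SVP in the gas phase.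

B: Now the starting point of the count. What does the path itself offer?

A: The minimum at the reactant end of the path is a starting point of its own, and from there the step has a barrier that comes to 32.0 kcal/mol above the minimum at the reactant end of the path, in electronic energy at ωB97M-V/def2-TZVP//B3LYP-D3(BJ)/def2-SVP in the gas phase.

B: Where does the step lead?

A: The step has a 2.9 kcal/mol reaction energy between the minima at the two ends of the path, in electronic energy at ωB97M-V/def2-TZVP//B3LYP-D3(BJ)/def2-SVP in the gas phase. It also has a 2.6 kcal/mol reaction energy between the minima at the two ends of the path, in electronic energy at B3LYP-D3(BJ)/def2-SVP in the gas phase.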